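What happens to the bonds when this amidine meets this hydrazone, and how much does the barrier of the step depend on the kind of calculation?

Let us begin with the groups on the reacting atoms, as the drawing has them: `[H]/N=[C:8](/C)[N:3](C)C.N[N:4]=[CH2:6]>>[H]/N=[C:8](/C)[N:4](N)[CH2:6][N:3](C)C`. What is called its class here: steps of two public data sets, computed anew, whose bonds form, break and change in order between the same elements and in the same pattern as this one's.

In `[H]/N=[C:8](/C)[N:3](C)C`, C8 carries three groups: a methyl group, a doubly bonded nitrogen that bears one hydrogen, and N3. N3 bears two methyl groups and no hydrogen. C8 is thus the central carbon of an amidine, with N3 as its amino nitrogen and the doubly bonded nitrogen as its imine end. The partner, `[CH2:6]=[N:4]N`, is a hydrazone: C6 is a methylene end, joined by its double bond to N4, and N4 bears an amino group through a nitrogen-nitrogen single bond. N4 carries no hydrogen of its own.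

Four atoms react, two from each molecule: C8 and N3 from the amidine, C6 and N4 from the hydrazone. The methyl groups, the imine end at C8 and the amino group on N4 stand on the same atoms on both sides of the arrow. N3-C8 breaks. N3-C6 forms, C8-N4 forms, and C6-N4 drops to a single bond. At the saddle point N3, C6, N4 and C8 form a ring of four atoms.

The product, `[H]/N=[C:8](/C)[N:4](N)[CH2:6][N:3](C)C`, has C6 as a methylene link between N4 and N3. C8 now bears N4 in place of N3, and N4 bears C8, C6 and its amino group.

Barriers from the separated molecules, in electronic energy, in the gas phase, on geometries optimised at B3LYP-D3(BJ)/def2-SVP. 54.7 kcal/mol at B3LYP/def2-SVP, 45.7 kcal/mol at B3LYP-D3(BJ)/def2-SVP: this step's barrier moves by -9.0 kcal/mol between the two. Among the 106 steps of its class computed alike the median move is -6.7 kcal/mol; between -8.1 kcal/mol and -5.1 kcal/mol lie eight of ten: this step lies under the lower end of that span. The barrier at B3LYP/def2-SVP with the class's median added came within 1.6 kcal/mol of the barrier at B3LYP-D3(BJ)/def2-SVP in eight of ten or more of these steps: allow for as much on a next step of the class. For this step the sum is 48.0 kcal/mol and the barrier at B3LYP-D3(BJ)/def2-SVP 45.7 kcal/mol: 2.3 kcal/mol apart, outside the allowance; with nothing added the two barriers lie 9.0 kcal/mol apart; this step is itself among the 106 steps counted.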